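Student: In `C[C:5](=[CH2:8])/[C:1](O)=[N:2]/N>>C[C:5]1=[C:1](O)[N:2](N)[CH2:8]1`, which bonds change, and what should I allow for in the barrier of a step like this?

Tutor: The one bond to be made is C8-N2. None has to be broken outright: C5-C8 drops to a single bond, C1-N2 drops to a single bond, and C1-C5 rises to a double bond. By its class are meant the steps of two public data sets, computed anew, that share its pattern of bonds formed, broken and changed in order between the same elements. Now take the reactant as drawn. It is one open-chain molecule, and the whole step happens inside it. Its backbone runs from C8 through C5 and C1 to N2, and those four atoms are linked by a double bond, a single bond and a double bond in turn. C8 is a methylene end, bearing two hydrogens beside its link to C5. C5 carries a methyl group. C1 carries a hydroxyl group. N2 carries an amino group, joined to it by a nitrogen-nitrogen single bond. The two ends of the backbone, C8 and N2, are the atoms that join. The methyl, hydroxyl and amino groups take no part in any bond change as drawn, and each stays on its atom. At the saddle point the reacting atoms C1, N2, C5 and C8 form a ring of four atoms. The product is a four-membered ring, closed by the new C8-N2 bond, with its one double bond now between C1 and C5. N2 now bears three single bonds, to C1, to C8 and to its amino group. One molecule goes in, one molecule comes out, and nothing leaves.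

Counted from the minimum at the reactant end of the path: electronic energies, gas phase, geometries from B3LYP-D3(BJ)/def2-SVP throughout. 48.5 kcal/mol at M06-2X/def2-TZVP, 47.3 kcal/mol at ωB97M-V/def2-TZVP: this step's barrier moves by -1.2 kcal/mol between the two. Eight of ten of the 261 steps of its class computed alike show a move between -2.2 kcal/mol and -1.2 kcal/mol, with a median of -1.6 kcal/mol: this step lies at the upper edge of that span. In eight of ten or more of these steps the class's median, added to the barrier at M06-2X/def2-TZVP, gave the barrier at ωB97M-V/def2-TZVP to within 0.6 kcal/mol: on a next step of the class computed alike allow for that much. For this step too the sum came within the allowance: 46.9 kcal/mol, 0.4 kcal/mol from its barrier at ωB97M-V/def2-TZVP; with nothing added the two barriers lie 1.2 kcal/mol apart; this step is one of the 261 steps counted.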